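`CC[CH:9]=[C:2]=O.FC=[C:4]=[O:7]`

Notes to self on this step, starting from the drawings. One partner has an ethyl group on C9, and C9 is double-bonded to C2, which carries its own oxygen. The other partner has a fluorine on the carbon next to C4, and C4 is double-bonded to O7. So both partners are chains of carbon, carbon and oxygen joined by two double bonds. C2 and C4 are the middle carbons of their chains, and neither bears a hydrogen.

The reaction as drawn: `CC[CH:9]=[C:2]=O.FC=[C:4]=[O:7]>>CC[C@H:9]1[C:2](=O)[O:7]/[C:4]1=C\F`.

As drawn, from left to right, this step is a [2+2] cycloaddition of two ketenes to a 4-alkylidene beta-lactone (the diketene type).

Reading the two sides against each other, two bonds form: C9-C4 and C2-O7. C9-C2 drops to a single bond, and C4-O7 drops to a single bond. The drawn product holds a four-membered ring. Going round it, C9 is bonded to C2, C2 to O7, O7 to C4, and C4 back to C9. C2 keeps its outer oxygen as a carbonyl group. C4 keeps a double bond to the carbon with the fluorine, and that double bond now stands outside the ring. The ethyl group stays on C9, which also keeps its hydrogen.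

What should happen, going by the structures alone? The forecaster reasoned that C9 would be the nucleophile of the pair. It thought C4 should be the electrophile because the fluorine on the neighbouring carbon would make it electron poor. The forecaster expected the attack of C9 on C4 to come first, and it expected O7 to close onto C2 only then. The forecaster reasoned that this attack would build up enolate character on O7 and acylium-like character on C2. It assumed that both events would share one transition state. Ring closure was thought to finish in a second stage past that transition state, so the path should run in two stages. The forecaster judged that the transition state would lie roughly midway along the carbon-carbon coordinate, so it would be central overall. The forecaster expected the fluorine and the ethyl group to bring the barrier down somewhat, but it argued that twisting the ketenes out of plane would cost energy.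

Now the path itself, from the reactant end. What follows is electronic energy at B3LYP-D3(BJ)/def2-SVP in the gas phase wherever nothing else is named, with each barrier counted from the complex of the two partners. Charges are IAO charges and bond orders are Wiberg bond orders in the IAO basis. Two distances are worth watching all the way: C9-C4 and C2-O7. At 26% of the stretch of the path in which the bonds change the electronic energy at B3LYP-D3(BJ)/def2-SVP in the gas phase is 8.9 kcal/mol above the complex of the two partners, with C9-C4 at 1.98 Å (bond order 0.37), C2-O7 at 2.85 Å (0.06).

Where does the transition state lie, and what do those two distances look like there? The transition state lies at 50% of the stretch of the path in which the bonds change. At 50% of the stretch of the path in which the bonds change the electronic energy at B3LYP-D3(BJ)/def2-SVP in the gas phase is 11.7 kcal/mol above the complex of the two partners, with C9-C4 at 1.64 Å (bond order 0.73), C2-O7 at 2.48 Å (0.14). The blind forecast that the transition state would be central holds: judged by how far the bond changes have come, the transition state is central. Along the carbon-carbon coordinate alone, though, it lies later than the forecaster's guess of roughly midway.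

How high is it? The calculation gives an 11.7 kcal/mol barrier in electronic energy above the complex of the two partners at B3LYP-D3(BJ)/def2-SVP in the gas phase. Beside it stands an 11.1 kcal/mol barrier in electronic energy above the complex of the two partners at ωB97M-V/def2-TZVP//B3LYP-D3(BJ)/def2-SVP in the gas phase. For the height, the blind forecast of 22.0 kcal/mol for the barrier in electronic energy above the complex of the two partners at B3LYP-D3(BJ)/def2-SVP in the gas phase was 10.3 kcal/mol too high.

Do the two bonds change together or one after the other? At the transition state, C9-C4 is further along than C2-O7. C9-C4 is half changed at 32% of the stretch of the path in which the bonds change. C2-O7 is half changed at 75% of that stretch. On the sequence, the blind forecast that C9-C4 would change before C2-O7 along the path holds: along the path C2-O7 lags behind C9-C4. The forecast that the path would run in two stages does not hold: the path has a single stage.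

Now the outer edge of that stretch, with the same two distances to read. At 100% of the stretch of the path in which the bonds change the electronic energy at B3LYP-D3(BJ)/def2-SVP in the gas phase is 21.6 kcal/mol below the complex of the two partners, with C9-C4 at 1.51 Å (bond order 0.97), C2-O7 at 1.43 Å (0.92). The point at 100% of that stretch is not the path's end: its energy stands 15.7 kcal/mol above the minimum at the product end of the path. The calculation finds a reaction energy in electronic energy between the minima at the two ends of the path at B3LYP-D3(BJ)/def2-SVP in the gas phase that comes to -37.3 kcal/mol.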